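The forecaster could see no number of the calculation. It could see the two structures, the bonds that change, the level and the medium, and what was asked. The reaction as drawn is `C[c:6]1[n:9][cH:4][cH:2][n:10][n:11]1.N#CC[CH:8]=[CH2:3]>>C[C@:6]12[N:9]=[CH:4][C@H:2]([N:10]=[N:11]1)[CH2:3][C@@H:8]2CC#N`. As drawn, from left to right, this step is a Diels-Alder reaction of an azine with an alkene. Partner A is `C[c:6]1[n:9][cH:4][cH:2][n:10][n:11]1`, which bears C2, C4, C6, N9, N10 and N11, and partner B is `[CH2:3]=[CH:8]CC#N`, which bears C3 and C8.

Read the drawing as a chemist would. Partner A is a six-membered ring holding three nitrogens. A methyl group stands on C6, the carbon between N9 and N11. C2 carries only a hydrogen and lies between C4 and N10. In partner B, C3 is the bare methylene end of the alkene, and C8 carries the cyanomethyl group. Two new bonds form, C6-C8 and C2-C3. C6 becomes a quaternary carbon. In the product, C6 and C2 end up joined through N9-C4, through N11-N10 and through C8-C3, and N9-C4 and N11-N10 are drawn as double bonds.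

The forecaster reasoned that the three nitrogens would make the ring of partner A want electrons from the alkene. It reasoned that partner B would offer few of them, because the cyano group should still pull inductively across the methylene. The forecaster thought that the methyl group on C6 would donate weakly and hinder the approach to that carbon. It also expected a price for disturbing the ring of partner A. The forecaster judged that all of this would push the barrier upward.

For the two new bonds, the forecaster reasoned that C3 would be the more accessible alkene end. It mistook C2 for the most electrophilic site of the ring, which in this triazine is C4, and it expected C2-C3 to be well advanced for that reason. C6-C8 should trail, because on that mistaken premise C6 should be a weaker electrophile, and because the substituted partners at that bond should get in each other's way. The forecaster pictured two long partial bonds and a ring only partly disturbed, and it concluded that the transition state would be central.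

Now to the calculation. The path runs in one stage, with a single imaginary frequency of 496i cm-1. Take the bond between the two substituted carbons to begin with. The optimised structure has a C6-C8 distance of 2.20 Å at the transition state. The forecast of 2.50 Å for C6-C8 came out 0.30 Å too long. The bond at the other side of the ring comes in with a C2-C3 distance of 2.07 Å. The forecast of 2.12 Å for C2-C3 came out 0.05 Å too long, which counts as a hit. For scale, the finished bonds measure a C6-C8 distance of 1.57 Å at the product end of the path and a C2-C3 distance of 1.55 Å.

Lengths alone give a chemist only part of the view. The charges are IAO charges and the bond orders are of Wiberg's kind, in the IAO basis, at B3LYP-D3(BJ)/def2-SVP. The two new bonds carry a C6-C8 bond order of 0.37 at the transition state and a C2-C3 bond order of 0.44. C6-C8 has covered 40% of the way to its product bond order, and C2-C3 has covered 46% of the way to its product bond order. Two ring bonds of partner A carry an N11-N10 bond order of 1.63 and an N9-C4 bond order of 1.64. On average the two forming bonds stand at 43% of their change in bond order, and the computed structure has a synchronicity of 0.93 at the transition state. The blind forecast that the transition state would be central holds: this is a central transition state.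

Next, the orbitals and the electrons. The gap from the HOMO of partner A to the LUMO of partner B at B3LYP-D3(BJ)/def2-SVP, 5.9 eV, and the gap from the HOMO of partner B to the LUMO of partner A at B3LYP-D3(BJ)/def2-SVP, 5.8 eV, are about the same. As for the flow of electrons between the two molecules, partner B has given up 0.06 e of charge at the transition state, and partner A has taken up 0.06 e of charge at the transition state.

Now the energies. Barriers are counted from the complex of the two partners; unless something else is named they are given in electronic energy, in the gas phase, at ωB97M-V/def2-TZVP//B3LYP-D3(BJ)/def2-SVP. Bending each molecule into its reacting shape has a price. Partner A pays an electronic distortion energy of partner A of 23.2 kcal/mol at B3LYP-D3(BJ)/def2-SVP in the gas phase. Partner B pays an electronic distortion energy of partner B of 13.7 kcal/mol at B3LYP-D3(BJ)/def2-SVP in the gas phase. Against this stands an electronic interaction energy of -19.2 kcal/mol between the two distorted partners at the transition state at B3LYP-D3(BJ)/def2-SVP in the gas phase. The step as a whole comes with a -14.2 kcal/mol reaction energy in electronic energy between the minima at the two ends of the path at ωB97M-V/def2-TZVP//B3LYP-D3(BJ)/def2-SVP in the gas phase. On the question of the climb, the smaller basis set supplies a 17.6 kcal/mol barrier in electronic energy above the separated molecules at B3LYP-D3(BJ)/def2-SVP in the gas phase. The figure to quote is a 25.6 kcal/mol barrier in electronic energy above the complex of the two partners at ωB97M-V/def2-TZVP//B3LYP-D3(BJ)/def2-SVP in the gas phase. The blind forecast of 26.0 kcal/mol for the barrier in electronic energy above the complex of the two partners at ωB97M-V/def2-TZVP//B3LYP-D3(BJ)/def2-SVP in the gas phase came out 0.4 kcal/mol too high, which counts as a hit.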